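`COC[C:9](=[S:6])[O:3][c:4]1ccccc1`

Two bonds are at stake: C4-S6 forms and C4-O3 breaks, in the reaction `COC[C:9](=[S:6])[O:3][c:4]1ccccc1>>COC[C:9]([S:6][c:4]1ccccc1)=[O:3]`. As drawn, from left to right, this step is a 1,3 shift of an aryl group from oxygen to sulfur in O-aryl thiono compounds.

Take the labels one at a time and trust nothing that the drawing does not show. On the left, C4 is a carbon of the phenyl ring and is joined to O3; O3 is joined to C9, and C9 carries S6 by a double bond. C9 also bears the methoxymethyl group, which stands on both sides of the arrow. On the right, the same ring carbon C4 is joined to S6, S6 is joined to C9, and C9 carries O3 by a double bond. Both S6 and O3 stay attached to C9 on both sides of the arrow, so the ring moves between two atoms of one unit, and C4 is the ring atom that changes its partner. The drawing also changes C9: O3-C9 rises to a double bond and C9-S6 drops to a single bond.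

The drawing holds the two ends; the height of the barrier and the place of the transition state on the path are open. The numbers need their terms stated. Bond orders are Wiberg bond orders in the IAO basis. Unless something else is named, an energy here is an electronic energy at B3LYP-D3(BJ)/def2-SVP in the gas phase and a barrier is counted from the minimum at the reactant end of the path.

Look at C4 and its two partners, S6 and O3. What do C4-S6 and C4-O3 look like on the climb? At 26% of the stretch of the path in which the bonds change, the electronic energy at B3LYP-D3(BJ)/def2-SVP in the gas phase is 32.8 kcal/mol above the minimum at the reactant end of the path, with C4-S6 at 2.44 Å (bond order 0.22), C4-O3 at 1.66 Å (0.73).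

Where does the transition state lie? The transition state lies at 48% of the stretch of the path in which the bonds change. And how high does it stand? The calculation puts the climb at a barrier that comes to 41.6 kcal/mol above the minimum at the reactant end of the path, in electronic energy at B3LYP-D3(BJ)/def2-SVP in the gas phase. Beside it stands a barrier that comes to 43.6 kcal/mol above the minimum at the reactant end of the path, in electronic energy at ωB97M-V/def2-TZVP//B3LYP-D3(BJ)/def2-SVP in the gas phase.

How far have the bond changes come at that saddle point? Judged by how far the bond changes have come at the transition state, 53% on average (under 40% early, over 60% late), the transition state is central; the per cent of the stretch says where it lies on the way, which is another measure. The path runs in one stage.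

Now back to C4, with the bond that has to break and the bond that has to form. Past the transition state, what remains of C4-O3, and what stands at C4-S6? At 95% of the stretch of the path in which the bonds change, the electronic energy at B3LYP-D3(BJ)/def2-SVP in the gas phase is 15.3 kcal/mol above the minimum at the reactant end of the path, with C4-S6 at 2.01 Å (bond order 0.93), C4-O3 at 2.28 Å (0.04). At 95% of that stretch the path is not yet at its end: the energy there lies 27.3 kcal/mol above the minimum at the product end of the path. The step as drawn carries a reaction energy that comes to -12.0 kcal/mol between the minima at the two ends of the path, in electronic energy at B3LYP-D3(BJ)/def2-SVP in the gas phase.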